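How high is the barrier when `C/[N+:6]([O-:5])=[N:2]/C(F)(F)F` adds to `[CH2:8]=[CH2:7]`, and which of the many possible numbers deserves that name?

Let's begin with what the drawing shows. N6 carries a formal positive charge, a methyl group and the oxygen O5, which carries the formal negative charge. N6 is double-bonded to N2, and N2 bears the trifluoromethyl group. Ethylene brings two methylene ends, C7 and C8, and neither has a substituent. N2-C8 forms and O5-C7 forms, while N2-N6 drops to a single bond and C8-C7 drops to a single bond. The product is a saturated ring of five atoms: N2, N6, O5, C7 and C8.

From these structures, one would expect a concerted cycloaddition of a dipole across ethylene. The forecaster reasoned that this dipole would be a sluggish partner because it would be stabilized. The forecaster expected the trifluoromethyl group to make N2 a better acceptor toward ethylene. The forecaster reasoned that unactivated ethylene would keep the interaction weak, but that the fluorinated group should keep the barrier from being prohibitive. The forecaster also reasoned that two new sigma bonds in place of two pi bonds should release energy. It expected the dipole's lost stabilization, the weak oxygen-nitrogen bond beside a nitrogen-nitrogen single bond, and the cost of the ring to give part of that back.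

Now we can attach energies, starting with the convention: the level is ωB97M-V/def2-TZVP//B3LYP-D3(BJ)/def2-SVP in the gas phase and the energies are given in electronic energy, unless something else is named; a barrier is counted from the separated molecules. For this step, the calculation arrives at a barrier in electronic energy above the separated molecules at ωB97M-V/def2-TZVP//B3LYP-D3(BJ)/def2-SVP in the gas phase that comes to 21.9 kcal/mol. As for that climb, the blind forecast of 25.0 kcal/mol for the barrier in electronic energy above the separated molecules at ωB97M-V/def2-TZVP//B3LYP-D3(BJ)/def2-SVP in the gas phase lies 3.1 kcal/mol over the calculated value. The two sides of the reaction are separated by a reaction energy of -26.2 kcal/mol in electronic energy between the separate, relaxed molecules of the two sides at ωB97M-V/def2-TZVP//B3LYP-D3(BJ)/def2-SVP in the gas phase. The blind forecast of -22.0 kcal/mol for the reaction energy in electronic energy between the separate, relaxed molecules of the two sides at ωB97M-V/def2-TZVP//B3LYP-D3(BJ)/def2-SVP in the gas phase lies 4.2 kcal/mol over the calculated value.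

Now take the same saddle point through the other kinds of energy. Including zero-point vibrations yields a barrier in electronic energy with zero-point energy above the separated molecules at ωB97M-V/def2-TZVP//B3LYP-D3(BJ)/def2-SVP in the gas phase that comes to 23.8 kcal/mol. Going from electronic energy to electronic energy with zero-point energy at B3LYP-D3(BJ)/def2-SVP in the gas phase raises the barrier, counted from the separated molecules, by 1.9 kcal/mol. Enthalpy comes next, with a barrier in enthalpy above the separated molecules at ωB97M-V/def2-TZVP//B3LYP-D3(BJ)/def2-SVP in the gas phase that comes to 22.6 kcal/mol. Going from electronic energy to enthalpy at B3LYP-D3(BJ)/def2-SVP in the gas phase moves the barrier, counted from the separated molecules, by 0.7 kcal/mol, which counts as about the same. The free-energy picture begins with a barrier in free energy (harmonic, 1 atm) above the separated molecules at ωB97M-V/def2-TZVP//B3LYP-D3(BJ)/def2-SVP in the gas phase that comes to 35.6 kcal/mol. Going from electronic energy to free energy (harmonic, 1 atm) at B3LYP-D3(BJ)/def2-SVP in the gas phase raises the barrier, counted from the separated molecules, by 13.7 kcal/mol.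

Grimme's treatment of low modes gives each vibration an entropy between that of a harmonic oscillator and that of a free rotor, the softer vibrations lying closer to the rotor, while zero-point energy and enthalpy stay harmonic. Applied here, it yields a barrier in free energy (low modes after Grimme, 1 atm) above the separated molecules at ωB97M-V/def2-TZVP//B3LYP-D3(BJ)/def2-SVP in the gas phase that comes to 35.6 kcal/mol. Changing the standard state brings a barrier in free energy (harmonic, 1 M) above the separated molecules at ωB97M-V/def2-TZVP//B3LYP-D3(BJ)/def2-SVP in the gas phase that comes to 33.7 kcal/mol. At that standard state, the low modes after Grimme give a barrier in free energy (low modes after Grimme, 1 M) above the separated molecules at ωB97M-V/def2-TZVP//B3LYP-D3(BJ)/def2-SVP in the gas phase that comes to 33.7 kcal/mol.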